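Which groups sit on the atoms that react in `C[C:4]1(C)[CH2:1][N:9](c2ccc(C#N)cc2)[C:8]1=O>>C[C:4](C)=[CH2:1].N#Cc1ccc([N:9]=[C:8]=O)cc1`?

The step drawn here, read from left to right, is a [2+2] cycloreversion of a beta-lactam to an alkene and an isocyanate.

How is the ring of the reactant built? It has four members: C4 is bonded to C1, C1 to N9, N9 to C8, and C8 back to C4.

What does each ring atom carry? C4 is a quaternary carbon with two methyl groups beside its two ring bonds. C1 is a methylene carbon with two hydrogens. N9 is the amide nitrogen, and its bond outside the ring goes to a benzene ring that bears a cyano group para to N9. C8 is the carbonyl carbon, with a double bond to its oxygen.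

Which ring bonds are lost? Two bonds break: C4-C8, between the carbon with the methyl groups and the carbonyl carbon, and C1-N9, between the methylene carbon and the nitrogen. These two bonds share no atom, so the ring comes apart into two fragments, one holding C4 and C1, the other holding N9 and C8.

What is new in each fragment? C4-C1 rises to a double bond, and this gives the alkene `[CH2:1]=[C:4](C)C`, with C1 as its methylene end. N9-C8 rises to a double bond, and this gives the isocyanate `N#Cc1ccc([N:9]=[C:8]=O)cc1`: C8 now bears double bonds to N9 and to oxygen, and N9 has C8 and the benzene ring as its two neighbours.

Measured from the reactant at its lowest located minimum, the two barriers share one level, B3LYP-D3(BJ)/def2-SVP, which also gave geometries and harmonic frequencies; the gas counts as ideal, 1 atm, 298.15 K; in this class one molecule passes through the saddle point.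

To reach a free energy of activation the electronic barrier is corrected for zero-point energy, for thermal enthalpy and, through minus the temperature times its change, for entropy.

This step's correction, -4.3 kcal/mol, is the barrier in free energy, 52.6 kcal/mol, less the electronic barrier, 56.9 kcal/mol.

Taken alone the entropy term amounts to -1.6 kcal/mol; with one molecule, translation is kept and rotation nearly so, and what changes is vibration.

46 of this class's steps give a median correction of -3.9 kcal/mol; their middle four fifths span -4.8 kcal/mol to -2.3 kcal/mol; the step told here lies inside that range.

A margin of 1.6 kcal/mol around the electronic barrier less 3.9 kcal/mol took in at least four in five of these steps: keep it for a further step.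

Tried on this step: 56.9 kcal/mol with 3.9 kcal/mol taken off comes to 53.0 kcal/mol; the calculation gives 52.6 kcal/mol: 0.4 kcal/mol off, inside the margin.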